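Take the reaction as drawn and look at what sits on and next to the reacting atoms: `CC[CH:1]=[C:8]=O.C[C:2](C)=[C:7]=O>>CC[C@H:1]1[C:8](=O)[C:2](C)(C)[C:7]1=O`. As drawn, from left to right, this step is a [2+2] cycloaddition of two ketenes to a cyclobutane-1,3-dione.

What is the molecule on the left? It is `CC[CH:1]=[C:8]=O`, a ketene. Its C1 carries an ethyl group and one hydrogen. Its C8 carries an oxygen through a double bond and is joined to C1 through a second double bond, so C8 bears no other group.

And the partner? You have `C[C:2](C)=[C:7]=O`, a ketene too. Its C2 carries two methyl groups and no hydrogen. Its C7 is double-bonded to oxygen on one side and to C2 on the other. Each molecule therefore brings one carbon with alkyl groups on it, C1 or C2, and one carbon with oxygen on it, C8 or C7.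

Which bonds change? Read the labels across the arrow. C1-C7 forms, joining the alkyl-bearing carbon of the left-hand ketene to the oxygen-bearing carbon of its partner. C8-C2 forms, joining the oxygen-bearing carbon of the left-hand ketene to the alkyl-bearing carbon of the partner. C1-C8 drops to a single bond, and C2-C7 drops to a single bond. Both carbon-oxygen double bonds stand unchanged in the product.

What is new on the right? In `CC[CH:1]1[C:8](=O)[C:2](C)(C)[C:7]1=O` you find a four-membered ring of carbon atoms. C1 keeps its ethyl group and its hydrogen and now has two ring bonds, C2 keeps its two methyl groups and now has two ring bonds, and C8 and C7 are ring carbonyl carbons, each sitting between C1 and C2.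

Both barriers count from the separated molecules, at B3LYP-D3(BJ)/def2-SVP in the gas phase, with geometries and harmonic frequencies of that level; in this class two molecules meet at the saddle point. Added here is the change in zero-point energy, the energy that a molecule's vibrations keep even at absolute zero. A correction of +1.2 kcal/mol leads from 16.5 kcal/mol in electronic energy to 17.7 kcal/mol with zero-point energy. 99 reactions of the class are counted: their median correction is +1.2 kcal/mol, and four of five run from +0.7 kcal/mol to +1.7 kcal/mol. Adding 1.2 kcal/mol to the electronic barrier of each of these reactions gave the one with zero-point energy to within 0.5 kcal/mol in at least four cases in five: the margin to keep. Here: 17.7 kcal/mol by the sum, 17.7 kcal/mol by the calculation: 0.0 kcal/mol apart, inside the margin.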